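`C=[C:1]([O:3][C:8](=O)O)[N:7](C)N`

Bonds to account for: N7-C8, C8-O3, N7-C1 and C1-O3, all in `C=[C:1]([O:3][C:8](=O)O)[N:7](C)N>>C[N:7](N)[C:8](=O)O.C=[C:1]=[O:3]`. Sorted by what happens to the bonds, this step stands with steps that start from one molecule, from two public data sets, recomputed alike, in which likewise a carbon-nitrogen bond forms, a carbon-nitrogen bond breaks, a carbon-oxygen bond breaks and a carbon-oxygen single bond becomes a double bond. The sorting looks at the changing bonds and at which of them share an atom, at nothing beyond in the molecule; the members hold up to 10 non-hydrogen atoms.

The reactant `C=[C:1]([O:3][C:8](=O)O)[N:7](C)N` is one open-chain molecule built on C1. This carbon carries three things: a double bond to a terminal methylene carbon, the oxygen O3 and the nitrogen N7. O3 bridges to C8, the carbon of a carbonate group, which beyond O3 bears a doubly bonded oxygen and a hydroxyl group. N7 has a methyl group and an amino group on it, which puts a nitrogen-nitrogen single bond next to C1. N7 and C8 share no bond in the reactant; C1 and O3 link them, in the chain N7, C1, O3, C8. At the saddle point these reacting atoms form a ring of four atoms. N7-C8 forms, C8-O3 breaks, N7-C1 breaks, and C1-O3 rises to a double bond. Two molecules come out of the step. In `C[N:7](N)[C:8](=O)O`, a carbamic acid, N7 now bears C8 where it bore C1. The other, `C=[C:1]=[O:3]`, is ketene, with C1 doubly bonded to O3 as well as to the methylene carbon.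

Electronic energies in the gas phase, barriers from the minimum at the reactant end of the path; both levels on geometries from B3LYP-D3(BJ)/def2-SVP. The barrier of this step: 29.6 kcal/mol at B3LYP-D3(BJ)/def2-SVP; 28.6 kcal/mol at ωB97M-V/def2-TZVP; the move, -1.0 kcal/mol. Over 128 steps of the class, computed alike, that change has a median of +1.0 kcal/mol; its middle eight tenths run from -1.4 kcal/mol to +4.9 kcal/mol: this step lies inside that span. The class moves by +1.0 kcal/mol in the median, by less than its allowance; on a single step the median may help or not; for a next step computed alike expect the barrier at ωB97M-V/def2-TZVP within 3.9 kcal/mol of its barrier at B3LYP-D3(BJ)/def2-SVP plus the class's median: it held in eight of ten or more of these steps. Two distances for this step: 1.0 kcal/mol between its barriers at B3LYP-D3(BJ)/def2-SVP and at ωB97M-V/def2-TZVP as they stand, 2.0 kcal/mol once the median is added (30.6 kcal/mol): the latter is within the allowance; here the barrier at B3LYP-D3(BJ)/def2-SVP taken as it is lies nearer than the sum. This step belongs to the 128 steps counted.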